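Which bonds have to be made and broken, between which labelled atoms, when the step `C[C:6]1(C)[CH:8]=[CH:4][CH:3]=[C:5](C=O)[S:9]1>>C[C:6](C)=[CH:8]/[CH:4]=[CH:3]\[C:5](C=O)=[S:9]` is read from left to right? The step drawn here, read from left to right, is a six-electron ring opening of a 2H-thiopyran, in which the bond from sulfur to the saturated ring carbon breaks, to an open-chain thiocarbonyl compound with a cis middle double bond. The bond to break is S9-C6, and no new bond joins two atoms that are unbonded on the left. On the left stands a six-membered ring of one sulfur and five carbons, with C8-C4 and C3-C5 as its drawn double bonds. On the right stands an open chain of the same six atoms, with S9 at one end, bonded to C5 alone among them. New on the product side are double bonds between other pairs of atoms. S9-C5 rises to a double bond, the thiocarbonyl group of the product. C6-C8 rises to a double bond. C4-C3 rises to a double bond. Gone from the reactant side are the ring's double bonds: C8-C4 drops to a single bond, and C3-C5 drops to a single bond. C6 carries two methyl groups on both sides of the arrow. C5 carries a formyl group, and on the product side this group stands on the thiocarbonyl carbon. C8, C4 and C3 each carry one hydrogen. Each reaction energy is the difference between the reactant and the product, each at its lowest located minimum: what the product side has, less what the reactant side has; everything here is at B3LYP-D3(BJ)/def2-SVP in the gas phase, the geometries and harmonic frequencies too; the class is one in which one molecule becomes another. The electronic reaction energy of this step, 13.5 kcal/mol, becomes 12.7 kcal/mol with zero-point energy: the correction amounts to -0.8 kcal/mol. Every vibration keeps some energy even at absolute zero, its zero-point energy; as many molecules leave as entered, and what changes is how stiff the vibrations are. Over all 14,077 computed steps in which one molecule becomes another, whatever their class, none larger than 26 non-hydrogen atoms, 0.0 kcal/mol is the median correction, and from -0.9 kcal/mol to +1.8 kcal/mol lie four in five; a step of an unknown class can go by its electronic reaction energy alone, give or take 1.8 kcal/mol. In this one class 290 steps are counted: median correction -1.0 kcal/mol, four fifths of them between -1.2 kcal/mol and -0.8 kcal/mol; the step told here stands at the upper end of that range. For a further step of the class: take 1.0 kcal/mol off its electronic reaction energy to obtain the one with zero-point energy; margin 0.2 kcal/mol, that range's farthest reach from its median; neither margin says how accurate a reaction energy is at this level: each measures the spread of the correction. Here the rule by the count of molecules leaves 13.5 kcal/mol as it stands, and the calculation gives 12.7 kcal/mol: a gap of 0.8 kcal/mol, inside that rule's margin of 1.8 kcal/mol. The class's rule on this step: 13.5 kcal/mol less 1.0 kcal/mol gives 12.5 kcal/mol, 0.2 kcal/mol from the computed 12.7 kcal/mol, inside the class's margin of 0.2 kcal/mol; of the two the class's rule lands nearer. This step's electronic reaction energy is better taken from ωB97M-V/def2-TZVP, which on the same geometries gives +20.8 kcal/mol.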